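Let us start with what is drawn on the board. The chloro member is `Cl[CH2:3]/[CH:6]=[CH:9]\[CH:7]=[CH2:4]`, and the phenyl member is `c1ccc([CH2:3]/[CH:6]=[CH:9]\[CH:7]=[CH2:4])cc1`. In both, C3 is a saturated carbon that carries H3, and it is linked through C6, C9 and C7 to the terminal methylene carbon C4. H3-C3 breaks and H3-C4 forms. In the same step C3-C6 rises to a double bond, C6-C9 drops to a single bond, C9-C7 rises to a double bond, and C7-C4 drops to a single bond. For the chloro member we write the whole change as `Cl[CH2:3]/[CH:6]=[CH:9]\[CH:7]=[CH2:4]>>Cl/[CH:3]=[CH:6]/[CH:9]=[CH:7]\[CH3:4]`. The one group that varies, a chlorine atom or a phenyl ring, sits directly on C3, the atom that gives up the hydrogen.

What would one say from the structures alone? The forecaster reasoned that C3 would become part of a delocalized pentadienyl-like framework at the transition state, and that a group able to spread that density should help. It reasoned that the phenyl ring would conjugate with the developing p orbital on C3 and would weaken the benzylic bond to H3. The forecaster thought that chlorine would donate only weakly through its lone pairs, and that its inductive pull would work against the sharing. It expected the phenyl member to have the lower barrier, and the margin should be moderate since such effects were thought to be muted in hydrogen shifts of this kind.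

Before any energy goes on the board, a convention: unless something else is named, an energy here is an electronic energy at ωB97M-V/def2-TZVP on geometries from B3LYP-D3(BJ)/def2-SVP in the gas phase, and a barrier is counted from the reactant at its lowest located minimum. On the question of which member, the blind forecast that the phenyl member would have the lower barrier holds: the barrier in electronic energy above the reactant at its lowest located minimum at ωB97M-V/def2-TZVP//B3LYP-D3(BJ)/def2-SVP in the gas phase for the chloro member, 36.9 kcal/mol, is higher than that for the phenyl member, 35.4 kcal/mol. From one member to the other, the barrier in electronic energy above the reactant at its lowest located minimum at ωB97M-V/def2-TZVP//B3LYP-D3(BJ)/def2-SVP in the gas phase of the chloro member lies 1.5 kcal/mol above that of the phenyl member. The blind forecast of 2.5 kcal/mol for the gap by which the phenyl member would lie below the other, both barriers taken in electronic energy above the reactant at its lowest located minimum at ωB97M-V/def2-TZVP//B3LYP-D3(BJ)/def2-SVP in the gas phase, came out 1.0 kcal/mol too large, which counts as a hit.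

Now we turn to the two saddle points, beginning with the bonds to H3. A word on the yardstick: the bond orders are of Wiberg's kind, in the IAO basis, at B3LYP-D3(BJ)/def2-SVP. In the optimised structure, H3-C4 at the transition state of the chloro member, 1.43 Å, and H3-C3, 1.42 Å, are about the same, and at the transition state of the chloro member, H3-C3 and H3-C4 are about equally far along. With the ring on C3, H3-C4 at the transition state of the phenyl member, 1.46 Å, is longer than H3-C3, 1.42 Å, and H3-C3 and H3-C4 are about equally far along at the transition state of the phenyl member. Setting the pair side by side, the two members are about the same in the H3-C4 distance, the H3-C3 distance, the mean share of their change in bond order that the two forming and breaking bonds have made and the synchronicity, all at the transition state. As for the place on the path, the transition state is central in both members.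

Where does each step end? The calculation finds that the reaction energy in electronic energy between the separate, relaxed molecules of the two sides at ωB97M-V/def2-TZVP//B3LYP-D3(BJ)/def2-SVP in the gas phase for the chloro member, -2.3 kcal/mol, is higher than that for the phenyl member, -4.7 kcal/mol. Finally, at the level of the geometries themselves, the barrier in electronic energy above the reactant at its lowest located minimum at B3LYP-D3(BJ)/def2-SVP in the gas phase for the phenyl member, 31.1 kcal/mol, is lower than that for the chloro member, 33.1 kcal/mol.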